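In `CCOC(=O)/[CH:6]=[CH:9]/[O:2][CH2:7][C:1]#[CH:5]` the ethoxycarbonyl group sits on C6, one end of the C6-C9 double bond. C9, the other end, carries O2, and O2 links through C7 to the alkyne carbons C1 and C5. In `c1ccc(O/[CH:6]=[CH:9]/[O:2][CH2:7][C:1]#[CH:5])cc1` a phenoxy group sits on C6 and the rest of the chain is unchanged. Both react as `CCOC(=O)/[CH:6]=[CH:9]/[O:2][CH2:7][C:1]#[CH:5]>>CCOC(=O)[C@H:6]([CH:5]=[C:1]=[CH2:7])[CH:9]=[O:2]` draws it for the ethoxycarbonyl member: C6-C5 forms, O2-C7 breaks, and the reacting atoms form a ring of six atoms at the transition state. Along the way C9-O2 and C1-C7 rise to double bonds, C1-C5 drops from a triple to a double bond, and C6-C9 drops to a single bond. The one change stands directly on an atom that gains a bond.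

The forecaster reasoned that the transition state would be polarized, with negative charge on O2, C9 and C6. It reasoned that the ester group should take up the charge at C6 into its carbonyl. The forecaster thought that the phenoxy group would push electron density onto a carbon already asked to accept negative charge. The forecaster concluded that the ethoxycarbonyl member would have the lower barrier, and it guessed a gap between the two.

Energies are given in electronic energy at ωB97M-V/def2-TZVP//B3LYP-D3(BJ)/def2-SVP in the gas phase, unless something else is named, and a barrier is counted from the reactant at its lowest located minimum. The blind forecast that the ethoxycarbonyl member would have the lower barrier does not hold: the barrier in electronic energy above the reactant at its lowest located minimum at ωB97M-V/def2-TZVP//B3LYP-D3(BJ)/def2-SVP in the gas phase for the ethoxycarbonyl member, 34.7 kcal/mol, is higher than that for the phenoxy member, 29.6 kcal/mol. On the size of the gap, the blind forecast of 3.0 kcal/mol for the gap by which the ethoxycarbonyl member would lie below the other, both barriers taken in electronic energy above the reactant at its lowest located minimum at ωB97M-V/def2-TZVP//B3LYP-D3(BJ)/def2-SVP in the gas phase, came out 8.1 kcal/mol too large. In the calculation, the barrier in electronic energy above the reactant at its lowest located minimum at ωB97M-V/def2-TZVP//B3LYP-D3(BJ)/def2-SVP in the gas phase of the phenoxy member lies 5.1 kcal/mol below that of the ethoxycarbonyl member. Beside this stands the method used for the geometries: the barrier in electronic energy above the reactant at its lowest located minimum at B3LYP-D3(BJ)/def2-SVP in the gas phase for the ethoxycarbonyl member, 30.2 kcal/mol, is higher than that for the phenoxy member, 24.0 kcal/mol.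

Turning to the transition states, the bond orders are of Wiberg's kind, in the IAO basis, at B3LYP-D3(BJ)/def2-SVP. The varied group stands on C6, and the bond to ask about next is C6-C5. C6-C5 at the transition state of the ethoxycarbonyl member, 2.21 Å, is shorter than that bond at the transition state of the phenoxy member, 2.30 Å. For the breaking bond O2-C7 and the overall progress, the two members are about the same in the O2-C7 distance and the mean share of their change in bond order that the two forming and breaking bonds have made, all at the transition state. The transition state is early in both members. Within the phenoxy member, at the transition state of the phenoxy member, O2-C7 is further along than C6-C5. As for how evenly the two bonds change, the synchronicity at the transition state of the ethoxycarbonyl member, 0.81, is larger than that at the transition state of the phenoxy member, 0.72. For the whole step, the reaction energy in electronic energy between the separate, relaxed molecules of the two sides at ωB97M-V/def2-TZVP//B3LYP-D3(BJ)/def2-SVP in the gas phase for the ethoxycarbonyl member, -15.7 kcal/mol, is higher than that for the phenoxy member, -24.5 kcal/mol.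

Does the C6-C5 distance at the transition state go along with the barrier here?

In this pair the lower barrier in electronic energy above the reactant at its lowest located minimum at ωB97M-V/def2-TZVP//B3LYP-D3(BJ)/def2-SVP in the gas phase goes with the longer C6-C5 distance at the transition state.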